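`CC(C)/[CH:5]=[S+:2]/[O-:1].C[CH:3]=[CH2:9]`

How far along its path does the saddle point of this step lie, and where does that stand among the steps of its class?

At the saddle point the reacting atoms form a ring of five atoms, C5, S2, O1, C9 and C3, and the reaction as drawn is `CC(C)/[CH:5]=[S+:2]/[O-:1].C[CH:3]=[CH2:9]>>CC(C)[C@H:5]1[S:2][O:1][CH2:9][C@@H:3]1C`. The step drawn here, read from left to right, is a 1,3-dipolar cycloaddition of a sulfine (a thiocarbonyl oxide) to an alkene. The shape of that saddle point is exo.

One reactant, `CC(C)/[CH:5]=[S+:2]/[O-:1]`, is the sulfine. Its carbon C5 is doubly bonded to S2. S2 carries a formal positive charge, and O1, singly bonded to S2, carries a formal negative charge. The three atoms C5, S2 and O1 form a chain, with C5 at one end and O1 at the other. C5 bears one hydrogen and an isopropyl group, whose branching carbon is joined directly to C5 and carries two methyl groups. S2 and O1 bear no further group.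

The other reactant, `[CH2:9]=[CH:3]C`, is propene. Its double bond joins C3 and C9. C3 bears one hydrogen and a methyl group, and C9 is a methylene end with two hydrogens.

Two bonds form. C5-C3 joins the isopropyl-bearing carbon of the sulfine to the methyl-bearing carbon of propene, and O1-C9 joins the oxygen to the methylene end. C5-S2 drops to a single bond, and C3-C9 drops to a single bond. S2 and O1 are joined by a single line on both sides of the arrow, and the formal charges drawn on them in the sulfine are gone in the product.

In the product, `CC(C)[C@H:5]1[S:2][O:1][CH2:9][C@@H:3]1C`, the ring runs C5, S2, O1, C9, C3 and back to C5. S2 has two single bonds, to C5 and O1, and O1 has two single bonds, to S2 and C9. C5 keeps its isopropyl group and its hydrogen, C3 keeps its methyl group and its hydrogen, and C9 is a methylene group between O1 and C3. The two substituted ring carbons, C5 and C3, stand next to each other, and both are stereocentres as drawn.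

How far a bond has come means the share that it has made of its change in Wiberg bond order between the path's two ends; energies are electronic, at B3LYP-D3(BJ)/def2-SVP, in the gas phase, counted from the complex of the two partners. 18.5 kcal/mol up to the saddle point, -36.7 kcal/mol from end to end of the path. At the saddle point C5-C3 measures 2.23 Å (bond order 0.38) and O1-C9 measures 2.15 Å (bond order 0.34). 36%: so far, on the mean, the two forming bonds have come at the saddle point; over 299 steps of the class, computed alike, the median is 37%, and the middle eight tenths run from 33% to 39%: this step lies inside that span. These steps split at their median reaction energy, -30.6 kcal/mol: the more downhill half has its saddle points at a median of 36%, the other half at 38%: in this class the bonds have come less far at the saddle points of the more downhill steps; this step is of the more downhill half. Its class beside two others computed alike, in the order of their median reaction energies; each gives that median and the median of how far the bonds have come at the saddle points: 120 steps of the kind an epoxidation of an alkene by a peracid (the Prilezhaev reaction): -52.6 kcal/mol, 28%; this step's own class, 299 steps: -30.6 kcal/mol, 37%; 632 steps of the kind an electrocyclic ring opening of a cyclobutenone to a vinylketene: -1.5 kcal/mol, 59%. Within 4 points of the median of this step's class: there lie eight of ten or more of its steps, and so much a next step of the class has to allow for; less far the more downhill that next step is. A basis as small as def2-SVP describes oxidised sulfur poorly. On the same geometries the more reliable ωB97M-V/def2-TZVP gives this step a barrier of 26.0 kcal/mol and a reaction energy of -31.1 kcal/mol. At ωB97M-V/def2-TZVP the median reaction energy for this step's class would be about -27 kcal/mol in place of -30.6 kcal/mol.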